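Which bonds change in the step below, and where does this step stand in its class?

On the reactant side of `NC(=O)[C:1](CCCC/[CH:9]=[CH:7]/[CH:3]=[CH2:2])=[CH2:5]>>NC(=O)[C@:1]12CCCC[C@H:9]1[CH:7]=[CH:3][CH2:2][CH2:5]2`, C1 carries an amide group and a chain of four methylene groups, and a double bond joins it to C5, a methylene end. The other end of that chain sits on C9, which carries one hydrogen. C9, C7, C3 and C2 make up a diene, with a trans double bond between C9 and C7 and a second methylene end at C2.

The step drawn here, read from left to right, is an intramolecular Diels-Alder reaction.

The reactant is a single open-chain molecule that holds both the diene and the double bond at C1. The product is a bicyclic amide with two six-membered rings that share the C1-C9 bond. One ring holds C1, C9, C7, C3, C2 and C5, and the other holds the four methylene groups of the chain. Two bonds are new on the product side: C2-C5 forms between the methylene ends, and C9-C1 forms between the two carbons that bear the chain. C5-C1 drops to a single bond, C2-C3 drops to a single bond, C7-C9 drops to a single bond, and C3-C7 rises to a double bond. In the product, C1 has four carbon neighbours, one of them the amide carbon, and no hydrogen, while C9 has three carbon neighbours and one hydrogen.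

Reaction energies are differences between the reactant and the product, each at its lowest located minimum; both levels are run on one set of geometries, from B3LYP-D3(BJ)/def2-SVP; the energies are electronic, in the gas phase. For this step the calculation gives a reaction energy of -31.6 kcal/mol at B3LYP/def2-SVP and of -36.0 kcal/mol at B3LYP-D3(BJ)/def2-SVP; that is a shift of -4.4 kcal/mol. Among the 360 steps counted for this class, the shift has its median at -5.7 kcal/mol; -7.7 kcal/mol to -2.5 kcal/mol holds eight of ten; this step is among those counted and lies inside that span. For a further step in this class, the reaction energy at B3LYP-D3(BJ)/def2-SVP is estimated as the one at B3LYP/def2-SVP less 5.7 kcal/mol; the margin is 3.2 kcal/mol, as far as that span reaches from the median; what the margin covers is the shift's spread among the counted steps, not the error of either level. On this step: -31.6 kcal/mol less 5.7 kcal/mol gives -37.3 kcal/mol, against -36.0 kcal/mol at B3LYP-D3(BJ)/def2-SVP, a gap of 1.3 kcal/mol, inside the margin.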